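`C=CC[N+:3](=[CH2:2])[O-:5].CS[C:6]#[CH:9]`

Five atoms make up the ring in which the bonds change: C2, N3 and O5 of `C=CC[N+:3](=[CH2:2])[O-:5]`, and C6 and C9 of `CS[C:6]#[CH:9]`. In the first molecule N3 carries a formal positive charge and an allyl group, is drawn with a double bond to the methylene carbon C2, and holds O5, which carries the formal negative charge. In the second molecule C6 bears the methylthio group and C9 is the end of the alkyne that carries a hydrogen.

The product is `C=CC[N:3]1[CH2:2][C:6](SC)=[CH:9][O:5]1`, a ring of five members as drawn. Two bonds form: C2-C6 is a new bond between carbons, and O5-C9 is a new bond between oxygen and carbon. Inside the ring, C2-N3 drops to a single bond, and the triple bond C6-C9 is drawn as a double bond in the product. The methylthio group ends up on the ring carbon next to the methylene group.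

What do the drawn structures leave open? How do the two new bonds relate to each other along the path, where does the transition state lie, and how high is the barrier?

Two conventions are needed to follow the path. On the side of bonding, bond orders are Wiberg bond orders in the IAO basis. On the side of energy, barriers are counted from the complex of the two partners; unless something else is named they are given in electronic energy, in the gas phase, at B3LYP-D3(BJ)/def2-SVP.

Where do the two pairs of atoms stand at the reactant end of the path? In the calculation, at 3% of the stretch of the path in which the bonds change the electronic energy at B3LYP-D3(BJ)/def2-SVP in the gas phase is 5.2 kcal/mol above the complex of the two partners, with C2-C6 at 2.72 Å (bond order 0.06), O5-C9 at 2.44 Å (0.08).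

Where on this stretch is the top of the energy profile? According to the computed path, the transition state lies at 42% of the stretch of the path in which the bonds change. The next thing to look at is the height of that point.

How high is it? The path's own level yields a barrier of 12.0 kcal/mol in electronic energy above the complex of the two partners at B3LYP-D3(BJ)/def2-SVP in the gas phase. A single-point energy on the same geometries gives a barrier of 15.1 kcal/mol in electronic energy above the complex of the two partners at ωB97M-V/def2-TZVP//B3LYP-D3(BJ)/def2-SVP in the gas phase.

Does one of the two new bonds close while the other waits? As for the sequence, along the path C2-C6 and O5-C9 change together. At the saddle point itself the question can be put again for the same pair, and at the transition state, O5-C9 and C2-C6 are about equally far along.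

What remains is the product end, where the five atoms are close to their places in the heterocycle and the lengths of both new bonds are the things to read. There, at 96% of the stretch of the path in which the bonds change the electronic energy at B3LYP-D3(BJ)/def2-SVP in the gas phase is 31.1 kcal/mol below the complex of the two partners, with C2-C6 at 1.60 Å (bond order 0.94), O5-C9 at 1.48 Å (0.96).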